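The first partner, `[CH2:4]=[N+:2]([O-:9])C1CC1`, carries a cyclopropyl ring on N2. N2 bears the formal positive charge and is double-bonded to an unsubstituted methylene end, C4, while O9 holds the formal negative charge. The second partner, `[CH:7]#[C:1]C`, is an alkyne with a methyl group on C1 and a lone hydrogen on C7. To reach the product `C[C:1]1=[CH:7][O:9][N:2](C2CC2)[CH2:4]1`, the bond C4-C1 forms and the bond O9-C7 forms. C4-N2 drops to a single bond, and C1-C7 drops to a double bond. The reacting atoms form a ring of five atoms at the transition state, with the methyl-bearing carbon joined to the methylene end and the hydrogen-bearing carbon joined to oxygen.

How high is the climb to that saddle point? And which number is meant when somebody quotes the barrier for it? A convention comes before any value: barriers are counted from the separated molecules; unless something else is named they are given in electronic energy, in the gas phase, at ωB97M-V/def2-TZVP//B3LYP-D3(BJ)/def2-SVP.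

On that footing the calculation finds a barrier of 16.9 kcal/mol in electronic energy above the separated molecules at ωB97M-V/def2-TZVP//B3LYP-D3(BJ)/def2-SVP in the gas phase. This is the bare figure, with nothing added for vibrations or temperature. What does the zero-point term do to it? The answer is that going from electronic energy to electronic energy with zero-point energy at B3LYP-D3(BJ)/def2-SVP in the gas phase raises the barrier, counted from the separated molecules, by 1.3 kcal/mol. Next comes the thermal step, where going from electronic energy to enthalpy at B3LYP-D3(BJ)/def2-SVP in the gas phase moves the barrier, counted from the separated molecules, by 0.7 kcal/mol, which counts as about the same. The enthalpy version of the same saddle point is a barrier of 17.6 kcal/mol in enthalpy above the separated molecules at ωB97M-V/def2-TZVP//B3LYP-D3(BJ)/def2-SVP in the gas phase.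

Free energy is the next kind to ask about, and here going from electronic energy to free energy (harmonic, 1 atm) at B3LYP-D3(BJ)/def2-SVP in the gas phase raises the barrier, counted from the separated molecules, by 12.4 kcal/mol. For this kind the computed value is a barrier of 29.3 kcal/mol in free energy (harmonic, 1 atm) above the separated molecules at ωB97M-V/def2-TZVP//B3LYP-D3(BJ)/def2-SVP in the gas phase.

How are the softest vibrations handled? In the treatment after Grimme, the entropy of each vibration lies between that of a harmonic oscillator and that of a free rotor, coming closer to the rotor the softer the vibration is, while zero-point energy and enthalpy stay harmonic. With that treatment the saddle point shows a barrier of 29.6 kcal/mol in free energy (low modes after Grimme, 1 atm) above the separated molecules at ωB97M-V/def2-TZVP//B3LYP-D3(BJ)/def2-SVP in the gas phase.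

What remains is the standard state. Keeping the Grimme treatment, the other standard state leads to a barrier of 27.7 kcal/mol in free energy (low modes after Grimme, 1 M) above the separated molecules at ωB97M-V/def2-TZVP//B3LYP-D3(BJ)/def2-SVP in the gas phase. The plain harmonic count for that standard state comes out as a barrier of 27.4 kcal/mol in free energy (harmonic, 1 M) above the separated molecules at ωB97M-V/def2-TZVP//B3LYP-D3(BJ)/def2-SVP in the gas phase.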